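`O/[N:6]=[N:9]/[CH:7]=[CH:3]\O`

Four atoms carry the whole change in this step: C3, C7, N9 and N6, which at the saddle point form a ring of four reacting atoms. The open-chain reactant `O/[N:6]=[N:9]/[CH:7]=[CH:3]\O` holds them in a row. C3 is a carbon that bears a hydroxyl group and is drawn with a double bond to C7; C7 is singly bonded to N9; N9 is doubly bonded to N6, which bears the second hydroxyl group. In the product `O[N:6]1[N:9]=[CH:7][CH:3]1O` the two ends of that row are joined. The bond C3-N6 forms and closes the chain to a cycle. C3-C7 drops to a single bond, C7-N9 rises to a double bond, and N6-N9 drops to a single bond. No atom leaves and none arrives; the two hydroxyl groups stay where they were. The whole step reads `O/[N:6]=[N:9]/[CH:7]=[CH:3]\O>>O[N:6]1[N:9]=[CH:7][CH:3]1O`.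

The saddle point and the minima on either side of it were optimised at one level only, B3LYP-D3(BJ)/def2-SVP, and every other level discussed below is a single point on those geometries. What remains open is a matter of numbers. How high is the climb to this saddle point at the level of the geometries? What do the other two levels give for it? How does the energy of the closed product stand against that of the chain at each level? A convention comes before any answer: barriers are counted from the minimum at the reactant end of the path; unless something else is named they are given in electronic energy, in the gas phase, at B3LYP-D3(BJ)/def2-SVP.

For the climb itself, the barrier in electronic energy above the minimum at the reactant end of the path in the gas phase, always with the saddle point and the minima on both sides as optimised at B3LYP-D3(BJ)/def2-SVP, comes to 50.1 kcal/mol at B3LYP-D3(BJ)/def2-SVP, 50.3 kcal/mol at B3LYP/def2-SVP and 47.7 kcal/mol at ωB97M-V/def2-TZVP.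

The reaction energies are a separate matter. With the geometries' own level, the closure has a reaction energy in electronic energy between the minima at the two ends of the path at B3LYP-D3(BJ)/def2-SVP in the gas phase that comes to 32.7 kcal/mol. The second level in the series yields a reaction energy in electronic energy between the minima at the two ends of the path at B3LYP/def2-SVP//B3LYP-D3(BJ)/def2-SVP in the gas phase that comes to 32.8 kcal/mol. From the third comes a reaction energy in electronic energy between the minima at the two ends of the path at ωB97M-V/def2-TZVP//B3LYP-D3(BJ)/def2-SVP in the gas phase that comes to 24.2 kcal/mol.

The shifts of the barrier against the level of the geometries can now be taken in the same sequence. As to the first change of level, going from B3LYP-D3(BJ)/def2-SVP to B3LYP/def2-SVP//B3LYP-D3(BJ)/def2-SVP, in electronic energy in the gas phase, moves the barrier, counted from the minimum at the reactant end of the path, by 0.2 kcal/mol, which counts as about the same. As to the other, going from B3LYP-D3(BJ)/def2-SVP to ωB97M-V/def2-TZVP//B3LYP-D3(BJ)/def2-SVP, in electronic energy in the gas phase, lowers the barrier, counted from the minimum at the reactant end of the path, by 2.4 kcal/mol.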